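Take the step as drawn: `COC(=O)c1ccc[c:3]([O:8]/[C:2](C)=[N:1]/C)c1>>COC(=O)c1ccc[c:3]([N:1](C)[C:2](C)=[O:8])c1`. On the left, C3 is a ring carbon that carries O8, and the ring carbon next but one to C3 carries the methyl ester group. O8 is joined to C2, which bears a methyl group and a double bond to N1, and N1 bears a methyl group of its own.

On the right, N1 sits on C3, and O8 sits on C2 alone. So the C3-N1 bond forms and the C3-O8 bond breaks, while C2-N1 drops to a single bond and O8-C2 rises to a double bond.

As drawn, from left to right, this step is a Chapman rearrangement.

The saddle point and the minima on both sides were optimised at B3LYP-D3(BJ)/def2-SVP in gas phase, and each of the other levels is a single point on those structures. How high is the barrier at the level of the optimisation? What do the other levels give for this one saddle point? How large is the reaction energy at each level, and how far does each barrier lie from the one at the level of the optimisation?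

Start with the height. Throughout, barriers are counted from the reactant at its lowest located minimum; unless something else is named they are given in electronic energy, in the gas phase, at B3LYP-D3(BJ)/def2-SVP. The calculation gives a 40.0 kcal/mol barrier in electronic energy above the reactant at its lowest located minimum at B3LYP-D3(BJ)/def2-SVP in the gas phase.

What do the single points give? The first shows a 40.1 kcal/mol barrier in electronic energy above the reactant at its lowest located minimum at B3LYP/def2-SVP//B3LYP-D3(BJ)/def2-SVP in the gas phase. The second shows a 37.9 kcal/mol barrier in electronic energy above the reactant at its lowest located minimum at PBE0-D3(BJ)/def2-TZVP//B3LYP-D3(BJ)/def2-SVP in the gas phase. The third has a 40.4 kcal/mol barrier in electronic energy above the reactant at its lowest located minimum at ωB97M-V/def2-TZVP//B3LYP-D3(BJ)/def2-SVP in the gas phase. The fourth has a 40.5 kcal/mol barrier in electronic energy above the reactant at its lowest located minimum at ωB97X-D/def2-TZVP//B3LYP-D3(BJ)/def2-SVP in the gas phase.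

Now the reaction energies. The optimised minima have a reaction energy of -20.6 kcal/mol in electronic energy between the separate, relaxed molecules of the two sides at B3LYP-D3(BJ)/def2-SVP in the gas phase. Taken in the order used for the barriers, the single points show a reaction energy of -18.3 kcal/mol in electronic energy between the separate, relaxed molecules of the two sides at B3LYP/def2-SVP//B3LYP-D3(BJ)/def2-SVP in the gas phase and a reaction energy of -20.2 kcal/mol in electronic energy between the separate, relaxed molecules of the two sides at PBE0-D3(BJ)/def2-TZVP//B3LYP-D3(BJ)/def2-SVP in the gas phase. The remaining two show a reaction energy of -19.3 kcal/mol in electronic energy between the separate, relaxed molecules of the two sides at ωB97M-V/def2-TZVP//B3LYP-D3(BJ)/def2-SVP in the gas phase and a reaction energy of -20.6 kcal/mol in electronic energy between the separate, relaxed molecules of the two sides at ωB97X-D/def2-TZVP//B3LYP-D3(BJ)/def2-SVP in the gas phase.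

How far, then, does each barrier lie from the one at the level of the optimisation? Start with the dispersion term, where at B3LYP-D3(BJ)/def2-SVP, in electronic energy, the D3(BJ) dispersion term moves the barrier, counted from the reactant at its lowest located minimum, by 0.1 kcal/mol, which counts as about the same. Next, in electronic energy in the gas phase, the change from B3LYP-D3(BJ)/def2-SVP to PBE0-D3(BJ)/def2-TZVP//B3LYP-D3(BJ)/def2-SVP lowers the barrier, counted from the reactant at its lowest located minimum, by 2.1 kcal/mol. Then, in electronic energy in the gas phase, the change from B3LYP-D3(BJ)/def2-SVP to ωB97M-V/def2-TZVP//B3LYP-D3(BJ)/def2-SVP moves the barrier, counted from the reactant at its lowest located minimum, by 0.4 kcal/mol, which counts as about the same. Last, in electronic energy in the gas phase, the change from B3LYP-D3(BJ)/def2-SVP to ωB97X-D/def2-TZVP//B3LYP-D3(BJ)/def2-SVP moves the barrier, counted from the reactant at its lowest located minimum, by 0.5 kcal/mol, which counts as about the same.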